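One group is changed and nothing else: the ethoxy group of `CCOC[C:2]1([Cl:1])[N:8]=[N:9]1` becomes the trifluoromethoxy group of `FC(F)(F)OC[C:2]1([Cl:1])[N:8]=[N:9]1`. In each molecule the ring carbon C2 carries a chlorine atom and a methylene carbon, and the oxygen atom of the changed group is bound to that methylene carbon.

Where does that put the change relative to the reacting atoms? The ethoxy step is drawn as `CCOC[C@@:2]1([Cl:1])[N:8]=[N:9]1>>CCOC[C:2][Cl:1].[N:8]#[N:9]`, and the trifluoromethoxy step is drawn the same way. C2-N8 and C2-N9 break, while the methylene carbon keeps all of its bonds. The oxygen atom stands two bonds away from C2. The change sits further off, on neither a reacting atom nor a neighbour of one.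

Two questions stay open. How high is the barrier in each member, with the change this many bonds from C2? And how long are the two bonds at C2 in each transition state?

Start with the height of the barrier. Energies are given in electronic energy at ωB97M-V/def2-TZVP//B3LYP-D3(BJ)/def2-SVP in the gas phase, unless something else is named, and a barrier is counted from the reactant at its lowest located minimum. From the trifluoromethoxy member to the ethoxy member the barrier in electronic energy above the reactant at its lowest located minimum at ωB97M-V/def2-TZVP//B3LYP-D3(BJ)/def2-SVP in the gas phase goes up by 2.5 kcal/mol, from 31.4 kcal/mol to 33.9 kcal/mol.

Next come the saddle points themselves. Charges enter below, and the bond orders are of Wiberg's kind, in the IAO basis and the charges are IAO charges, at B3LYP-D3(BJ)/def2-SVP. Where on the path does each transition state stand? The transition state is central in both members.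

Now the bonds one at a time, beginning with C2-N8, one of the two links between the ring carbon and nitrogen. How long is it in each member? C2-N8 at the transition state of the ethoxy member, 1.77 Å, is shorter than that bond at the transition state of the trifluoromethoxy member, 2.06 Å.

The other link is C2-N9, and the same question applies to it. C2-N9 at the transition state of the ethoxy member, 2.07 Å, is longer than that bond at the transition state of the trifluoromethoxy member, 1.76 Å.

What sits on the three ring atoms at these saddle points? Take C2, the atom that keeps its chlorine. The charge on C2 at the transition state of the trifluoromethoxy member, -0.07 e, and that at the transition state of the ethoxy member, -0.08 e, are about the same. At N8, the charge on N8 at the transition state of the trifluoromethoxy member, -0.03 e, is more negative than that at the transition state of the ethoxy member, 0.01 e. At N9, the charge on N9 at the transition state of the ethoxy member, -0.07 e, is more negative than that at the transition state of the trifluoromethoxy member, 0.02 e.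

Where does the step end, once dinitrogen has gone and the carbon with its chlorine stands alone? The reaction energy in electronic energy between the separate, relaxed molecules of the two sides at ωB97M-V/def2-TZVP//B3LYP-D3(BJ)/def2-SVP in the gas phase for the trifluoromethoxy member, 5.5 kcal/mol, is lower than that for the ethoxy member, 7.1 kcal/mol.

How do the two barriers stand with the energies from the geometry optimisation itself? The barrier in electronic energy above the reactant at its lowest located minimum at B3LYP-D3(BJ)/def2-SVP in the gas phase for the ethoxy member, 33.5 kcal/mol, is higher than that for the trifluoromethoxy member, 31.8 kcal/mol.

Does the C2-N8 distance at the transition state go along with the barrier in this pair?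

In this pair the lower barrier in electronic energy above the reactant at its lowest located minimum at ωB97M-V/def2-TZVP//B3LYP-D3(BJ)/def2-SVP in the gas phase goes with the longer C2-N8 distance at the transition state.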